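Here is what the forecaster saw: `C=[C:9]1[O:3][C:6](=O)[C@:2]1(C)c1ccncc1>>C=[C:9]=[O:3].C[C:2](c1ccncc1)=[C:6]=O`. The forecaster thought that a four-membered lactone ring would open here across two bonds at once. As drawn, from left to right, this step is a [2+2] cycloreversion of a 4-alkylidene beta-lactone to two ketenes.

I read the drawing myself before going on. C2, C6, O3 and C9 make the four-membered ring. C9 carries the exocyclic methylene. C6 carries the carbonyl oxygen. C2 carries a methyl group and the pyridyl ring. C2-C9 breaks. C6-O3 breaks. O3-C9 rises to a double bond in the parent ketene `C=C=O`, and C2-C6 rises to a double bond in the disubstituted ketene `CC(=C=O)c1ccncc1`.

Now I follow the forecast link by link. The forecaster reasoned that the substitution on C2 would decide which bond runs ahead. It reasoned that stretching C2-C9 would build a partial carbanion-like or radical-like centre on C2. It argued that the pyridyl ring and the cumulated carbonyl growing on C6 could delocalize that centre. The forecaster judged C6-O3 to be polar, and it reasoned that breaking it first would leave an acylium-like fragment. So the forecaster expected C2-C9 to be stretched a long way at the transition state. It expected C6-O3 to be only moderately stretched.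

Then the energy. The forecaster reasoned that one lactone becoming two high-energy ketenes should be an uphill step, and that the barrier would have to exceed that cost. It expected an activation of the kind pyrolytic ring cleavage would need. The forecaster concluded that an endothermic step should have a late transition state, close to the separated ketenes.

I turn to the calculation, one bond at a time, and I start with the carbon-carbon bond. The optimised structures open with C2-C9 at 1.52 Å at the reactant end of the path. The path then brings C2-C9 at 1.76 Å at the transition state. The forecast of 2.30 Å for C2-C9 is 0.54 Å longer than the calculated value.

Now the carbon-oxygen bond. The path starts with C6-O3 at 1.39 Å at the reactant end of the path, and next comes C6-O3 at 2.31 Å at the transition state. The forecast of 1.85 Å for C6-O3 is 0.46 Å shorter than the calculated value. The optimised saddle point carries a single imaginary frequency of 472i cm-1.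

Next I need the energy. Barriers are counted from the minimum at the reactant end of the path; unless something else is named they are given in electronic energy with zero-point energy, in the gas phase, at ωB97M-V/def2-TZVP//B3LYP-D3(BJ)/def2-SVP. For the whole step I take a reaction energy of 17.3 kcal/mol in electronic energy with zero-point energy between the minima at the two ends of the path at ωB97M-V/def2-TZVP//B3LYP-D3(BJ)/def2-SVP in the gas phase. The climb itself comes out as a barrier of 46.2 kcal/mol in electronic energy with zero-point energy above the minimum at the reactant end of the path at ωB97M-V/def2-TZVP//B3LYP-D3(BJ)/def2-SVP in the gas phase. The blind forecast of 43.0 kcal/mol for the barrier in electronic energy with zero-point energy above the minimum at the reactant end of the path at ωB97M-V/def2-TZVP//B3LYP-D3(BJ)/def2-SVP in the gas phase lies 3.2 kcal/mol under the calculated value.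

One question remains: how far has each bond come at the top? By bond order is meant the Wiberg bond order in the IAO basis, by charge the IAO charge, at B3LYP-D3(BJ)/def2-SVP. I note a bond order of 0.59 for C2-C9 at the transition state and a bond order of 0.15 for C6-O3. Now the progress of each bond. C2-C9 has made 39% of its change in bond order, and C6-O3 has made 85% of its change in bond order. The two breaking bonds have made 62% of their change in bond order on average. Along the whole route, the path has a single stage. The blind forecast that the transition state would be late holds: the saddle point is late.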